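Which number do I quote as the barrier of this step, when one saddle point can carry several?

Look at the drawing first: `COC(=O)[c:4]1o[cH:9][cH:5][cH:3]1.COCC[CH:8]=[O:6]>>COCC[C@H:8]1[C@:4]2(C(=O)OC)O[C@@H:9]([CH:5]=[CH:3]2)[O:6]1`. On the left, C4 carries the ester group, and it and C9 are the two ring carbons bonded to the ring oxygen. C9 carries a hydrogen, and C3 and C5 lie between the two. In the aldehyde, O6 is the carbonyl oxygen and C8 is its carbon, which bears a hydrogen and the methoxyethyl chain. Two bonds form, C4-C8 and C9-O6. C8-O6 drops to a single bond. C4-C3 and C5-C9 drop to single bonds, and C3-C5 rises to a double bond. The old ring oxygen ends as a one-atom bridge between C4 and C9. In the transition state the reacting atoms form a ring of six atoms, and its shape is endo.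

The step drawn here, read from left to right, is a hetero-Diels-Alder reaction of a diene with a heterodienophile.

The forecaster reasoned that the furan ring would lose its stabilisation on cyclising. It argued that a carbonyl group would be a poor dienophile with its strong pi bond. It judged that the ester group on C4 would draw electron density from the diene. The forecaster concluded that these features would push the barrier up. For the far end of the step, it reasoned that two new sigma bonds would be paid for with the carbonyl pi bond, one ring pi bond and the stabilisation of the ring. It expected the step to run downhill on balance.

What does that come to in numbers? The convention has to be fixed first. Unless something else is named, an energy here is an electronic energy at ωB97M-V/def2-TZVP on geometries from B3LYP-D3(BJ)/def2-SVP in the gas phase and a barrier is counted from the separated molecules. For this saddle point the calculation gives a 25.8 kcal/mol barrier above the separated molecules, in electronic energy at ωB97M-V/def2-TZVP//B3LYP-D3(BJ)/def2-SVP in the gas phase. The blind forecast of 33.0 kcal/mol for the barrier in electronic energy above the separated molecules at ωB97M-V/def2-TZVP//B3LYP-D3(BJ)/def2-SVP in the gas phase came out 7.2 kcal/mol too high.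

Now keep the geometries and change the method. On the geometries optimised at B3LYP-D3(BJ)/def2-SVP, the saddle point's and those of the minima on both sides, the barrier in electronic energy above the separated molecules in the gas phase comes to 25.2 kcal/mol at B3LYP-D3(BJ)/def2-SVP, 29.6 kcal/mol at B3LYP-D3(BJ)/def2-TZVP, 23.5 kcal/mol at M06-2X/6-31G(d), 29.3 kcal/mol at ωB97X-D/def2-TZVP and 25.8 kcal/mol at ωB97M-V/def2-TZVP. Each of the next three shifts starts from the method that made the geometries. Going from B3LYP-D3(BJ)/def2-SVP to B3LYP-D3(BJ)/def2-TZVP//B3LYP-D3(BJ)/def2-SVP, in electronic energy in the gas phase, raises the barrier, counted from the separated molecules, by 4.4 kcal/mol. Next, going from B3LYP-D3(BJ)/def2-SVP to M06-2X/6-31G(d)//B3LYP-D3(BJ)/def2-SVP, in electronic energy in the gas phase, lowers the barrier, counted from the separated molecules, by 1.7 kcal/mol. The third comparison is this: going from B3LYP-D3(BJ)/def2-SVP to ωB97X-D/def2-TZVP//B3LYP-D3(BJ)/def2-SVP, in electronic energy in the gas phase, raises the barrier, counted from the separated molecules, by 4.1 kcal/mol.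

Where does the step lead? The path has a reaction energy that comes to 11.0 kcal/mol between the minima at the two ends of the path, in electronic energy at ωB97M-V/def2-TZVP//B3LYP-D3(BJ)/def2-SVP in the gas phase. It also has a reaction energy that comes to 19.5 kcal/mol between the minima at the two ends of the path, in electronic energy at B3LYP-D3(BJ)/def2-SVP in the gas phase. The step shows a reaction energy that comes to 3.3 kcal/mol between the separate, relaxed molecules of the two sides, in electronic energy at ωB97M-V/def2-TZVP//B3LYP-D3(BJ)/def2-SVP in the gas phase. The blind forecast of -3.0 kcal/mol for the reaction energy in electronic energy between the separate, relaxed molecules of the two sides at ωB97M-V/def2-TZVP//B3LYP-D3(BJ)/def2-SVP in the gas phase came out 6.3 kcal/mol too low.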